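Let us look at what hangs on the ring in `C[c:6]1[n:5][n:7](C2OCCO2)[c:3](=O)[o:9]1>>C[C:6]#[N+:5][N-:7]C1OCCO1.O=[C:3]=[O:9]`. A methyl group sits on C6, a dioxolanyl group sits on N7, and C3 carries an exocyclic oxygen. O9 bridges C3 and C6, and N5 joins C6 to N7. The ring on the left has five members. We read off two bonds that break, C6-O9 and N7-C3. The step drawn here, read from left to right, is a loss of carbon dioxide from a 1,3,4-oxadiazol-2(3H)-one to a nitrile imine.

What should we expect before any number? One would expect opening this ring to cost energy because its delocalisation would be lost. The forecaster reasoned that carbon dioxide was an exceptionally stable molecule to leave. The forecaster argued that the nitrile imine was a high-energy dipole with separated charge. It mistakenly thought the saturated dioxolanyl group could do nothing for the anionic nitrogen, though the acetal C-O bonds can stabilise that charge somewhat by induction and negative hyperconjugation. It expected only weak donation from the methyl group. The forecaster concluded that the gain from carbon dioxide would fall short of these costs. The barrier should carry the cost of cleaving two ring bonds at once and of disrupting the ring.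

Now we need numbers, and a convention for them: the level is ωB97M-V/def2-TZVP//B3LYP-D3(BJ)/def2-SVP in the gas phase and the energies are given in electronic energy, unless something else is named; a barrier is counted from the reactant at its lowest located minimum. How high is the saddle point? The calculation finds a barrier in electronic energy above the reactant at its lowest located minimum at ωB97M-V/def2-TZVP//B3LYP-D3(BJ)/def2-SVP in the gas phase that comes to 59.0 kcal/mol. The blind forecast of 38.0 kcal/mol for the barrier in electronic energy above the reactant at its lowest located minimum at ωB97M-V/def2-TZVP//B3LYP-D3(BJ)/def2-SVP in the gas phase lies 21.0 kcal/mol under the calculated value.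

From where do we count? The reactant here is one molecule. The path has a minimum at its reactant end, and from that point we write a barrier in electronic energy above the minimum at the reactant end of the path at ωB97M-V/def2-TZVP//B3LYP-D3(BJ)/def2-SVP in the gas phase that comes to 59.0 kcal/mol.

Next we leave the geometries alone and change only the level. The barrier in electronic energy above the reactant at its lowest located minimum in the gas phase, always with the saddle point and the minima on both sides as optimised at B3LYP-D3(BJ)/def2-SVP, comes to 53.9 kcal/mol at B3LYP-D3(BJ)/def2-SVP, 55.5 kcal/mol at B3LYP-D3(BJ)/6-31G(d), 58.5 kcal/mol at PBE0-D3(BJ)/def2-TZVP, 60.2 kcal/mol at ωB97X-D/def2-SVP and 59.0 kcal/mol at ωB97M-V/def2-TZVP. Taking each in turn, going from B3LYP-D3(BJ)/def2-SVP to B3LYP-D3(BJ)/6-31G(d)//B3LYP-D3(BJ)/def2-SVP, in electronic energy in the gas phase, raises the barrier, counted from the reactant at its lowest located minimum, by 1.6 kcal/mol. Likewise, going from B3LYP-D3(BJ)/def2-SVP to PBE0-D3(BJ)/def2-TZVP//B3LYP-D3(BJ)/def2-SVP, in electronic energy in the gas phase, raises the barrier, counted from the reactant at its lowest located minimum, by 4.6 kcal/mol, and going from B3LYP-D3(BJ)/def2-SVP to ωB97X-D/def2-SVP//B3LYP-D3(BJ)/def2-SVP, in electronic energy in the gas phase, raises the barrier, counted from the reactant at its lowest located minimum, by 6.3 kcal/mol.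

Where does the step lead? We land on a reaction energy in electronic energy between the minima at the two ends of the path at ωB97M-V/def2-TZVP//B3LYP-D3(BJ)/def2-SVP in the gas phase that comes to 44.9 kcal/mol. The geometry's own level shows a reaction energy in electronic energy between the minima at the two ends of the path at B3LYP-D3(BJ)/def2-SVP in the gas phase that comes to 38.7 kcal/mol. The separated molecules show a reaction energy in electronic energy between the separate, relaxed molecules of the two sides at ωB97M-V/def2-TZVP//B3LYP-D3(BJ)/def2-SVP in the gas phase that comes to 50.7 kcal/mol. As for the end of the step, the blind forecast of 10.0 kcal/mol for the reaction energy in electronic energy between the separate, relaxed molecules of the two sides at ωB97M-V/def2-TZVP//B3LYP-D3(BJ)/def2-SVP in the gas phase lies 40.7 kcal/mol under the calculated value.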